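Let us put on the board what the forecaster could see: the two drawn molecules, the product, the list of bonds that change, and the level and medium asked about. It could see no length, no bond order and no energy from the calculation. The reaction is `N#C[C:1]#[N+:3][O-:9].CO/[CH:2]=[CH:8]/C#N>>CO[C@@H:2]1[C:1](C#N)=[N:3][O:9][C@H:8]1C#N`. To fix names, partner A is `N#C[C:1]#[N+:3][O-:9]`, which bears C1, N3 and O9, and partner B is `CO/[CH:2]=[CH:8]/C#N`, which bears C2 and C8. Reading the drawings, C1-C2 forms and O9-C8 forms, so a five-membered ring closes in the product, with a methoxy group on C2 and cyano groups on C1 and C8.

Now the reasoning from the structures alone. The forecaster reasoned that the cyano group on C1 would leave the carbon end of partner A electrophilic and its oxygen end nucleophilic. It reasoned that the methoxy group would push electron density toward C8, and that C2 would be the electrophilic carbon of partner B. The forecaster concluded that joining C1 to C2 would pair two electrophilic carbons, so the barrier was expected to be raised by this mismatch. It thought that the cost of bringing two molecules together would come on top of that. For the geometry, the forecaster argued that the carbon end of partner A should be the better orbital partner, so the new carbon-carbon contact was expected to be the shorter of the two at the saddle point. The forecaster pictured both new bonds as still stretched but the ring as already shaped, and it judged that the transition state would be central.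

We turn to the optimised saddle point and take the carbon-carbon contact to begin with. The structure has C1-C2 at 2.09 Å at the transition state. The forecast of 2.22 Å for C1-C2 is 0.13 Å longer than the calculated value and counts as a hit. The carbon-oxygen contact is next, and here we find O9-C8 at 2.30 Å. On this distance, the forecast of 2.40 Å for O9-C8 is 0.10 Å longer than the calculated value and counts as a hit.

How far have the bonds come? A word on definitions: by bond order is meant the Wiberg bond order in the IAO basis, by charge the IAO charge, at B3LYP-D3(BJ)/def2-SVP. By that count, C1-C2 has covered 38% of the way to its product bond order at the transition state, and O9-C8 has covered 26% of the way to its product bond order. Over the pair, the two forming bonds have made 32% of their change in bond order on average. As to where the saddle point lies on the path, the blind forecast that the transition state would be central does not hold: this is an early transition state.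

What remains is the height. Our convention: barriers are counted from the separated molecules; unless something else is named they are given in free energy (low modes after Grimme, 1 M), in the gas phase, at ωB97M-V/def2-TZVP//B3LYP-D3(BJ)/def2-SVP. Before the free energy we look at how the electronic climb is made up: the 26.2 kcal/mol of electronic energy to distort partner A, the 7.5 kcal/mol of electronic energy to distort partner B and the electronic interaction energy of -17.4 kcal/mol between them add up to the barrier of 16.3 kcal/mol in electronic energy above the separated molecules at B3LYP-D3(BJ)/def2-SVP in the gas phase. For the free energy itself the calculation gives a barrier in free energy (low modes after Grimme, 1 M) above the separated molecules at ωB97M-V/def2-TZVP//B3LYP-D3(BJ)/def2-SVP in the gas phase that comes to 29.5 kcal/mol. The blind forecast of 24.5 kcal/mol for the barrier in free energy (low modes after Grimme, 1 M) above the separated molecules at ωB97M-V/def2-TZVP//B3LYP-D3(BJ)/def2-SVP in the gas phase lies 5.0 kcal/mol under the calculated value.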